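What could the forecaster see, and what not? It saw the structures, the bonds that change, the level and the medium, and it saw no number of the calculation. The step as drawn is `[CH:1]#[N+:3][CH2-:8].CC(=O)O[CH:5]=[CH2:7]>>CC(=O)O[C@@H:5]1[CH:1]=[N:3][CH2:8][CH2:7]1`. The step drawn here, read from left to right, is a 1,3-dipolar cycloaddition of a nitrile ylide to an alkene. Partner A is `[CH:1]#[N+:3][CH2-:8]`, which bears C1, N3 and C8, and partner B is `[CH2:7]=[CH:5]OC(C)=O`, which bears C5 and C7. In partner A the atoms C1, N3 and C8 form a chain. In partner B the ester oxygen is bonded to C5, and C7 is the methylene end. Two bonds form, C1-C5 and C8-C7. The product holds a five-membered ring.

From these structures alone, what should happen? The forecaster reasoned that the ylide would carry its nucleophilic character on C8 and its electrophilic character on C1, which is probably mistaken, as the nucleophilic end of a simple nitrile ylide is usually the nitrile carbon, here C1. It thought that the oxygen lone pair would push density onto C7. It reasoned that C8 would therefore begin bonding to C7, and that C1 would close onto C5 later. The forecaster reasoned that any charge building on the alkene would then rest on C5 next to the ester oxygen. The forecaster concluded that C8-C7 should be markedly more advanced than C1-C5 at the transition state, and that C1-C5 should be the longer of the two. The forecaster reasoned that a highly reactive dipole should start from a low intrinsic barrier. It argued that an electron-rich alkene should be a less favourable partner than an electron-poor one, and that tightening from the pre-reaction complex should cost some motion. From these points the forecaster inferred a figure for the barrier. The forecaster judged that a strongly exergonic step with forming bonds still long should have an early transition state.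

What has to be known first is how far apart the reacting carbons are at the saddle point. The optimised structure has C8-C7 measuring 2.44 Å at the transition state. The forecast of 2.15 Å for C8-C7 proved 0.29 Å too short. The second forming bond needs the same check, and the calculation has C1-C5 measuring 2.39 Å. The forecast of 2.55 Å for C1-C5 proved 0.16 Å too long. Which of the two is the more stretched? C8-C7 at the transition state, 2.44 Å, is longer than C1-C5, 2.39 Å. A distance needs a yardstick, and the finished ring supplies one with C1-C5 measuring 1.52 Å at the product end of the path and C8-C7 measuring 1.55 Å.

A distance still leaves open how much bonding is present, so a second measure is needed. By bond order is meant the Wiberg bond order in the IAO basis, by charge the IAO charge, at B3LYP-D3(BJ)/def2-SVP. The saddle point carries C1-C5 with a bond order of 0.25 at the transition state and C8-C7 with a bond order of 0.26. How does that compare with the whole change? The two forming bonds have made 26% of their change in bond order on average, and at the transition state, C8-C7 and C1-C5 are about equally far along. One further measure of the balance between them is a synchronicity of 0.99 at the transition state. The two bonds are thus more evenly advanced than in the blind forecast, which put C8-C7 markedly ahead. And the bonds inside the partners? The same structure keeps C5-C7 with a bond order of 1.64 at the transition state and N3-C8 with a bond order of 1.45. Does anything interrupt the path? The path has a single stage, and along the path C8-C7 and C1-C5 change together. That leaves the place of the saddle point along the path. The blind forecast that the transition state would be early holds: the transition state is early.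

Has charge moved between the partners by then? Partner A has given up 0.09 e of charge at the transition state, and partner B has taken up 0.09 e of charge at the transition state.

Before any energy is trusted, its terms must be fixed. Unless something else is named, an energy here is a free energy (harmonic, 1 atm) at ωB97M-V/def2-TZVP on geometries from B3LYP-D3(BJ)/def2-SVP in the gas phase and a barrier is counted from the complex of the two partners. Which pairing of frontier orbitals has the narrower gap? The gap from the HOMO of partner B to the LUMO of partner A at B3LYP-D3(BJ)/def2-SVP, 6.5 eV, is larger than the gap from the HOMO of partner A to the LUMO of partner B at B3LYP-D3(BJ)/def2-SVP, 5.3 eV. What does the geometry cost, and what pays for it? The 12.0 kcal/mol of electronic energy to distort partner A, the 4.5 kcal/mol of electronic energy to distort partner B and the electronic interaction energy of -11.7 kcal/mol between them add up to the barrier of 4.8 kcal/mol in electronic energy above the separated molecules at B3LYP-D3(BJ)/def2-SVP in the gas phase. How much is released over the whole step? The calculation arrives at a reaction energy that comes to -62.5 kcal/mol between the minima at the two ends of the path, in free energy (harmonic, 1 atm) at ωB97M-V/def2-TZVP//B3LYP-D3(BJ)/def2-SVP in the gas phase. The last question is the height of the saddle point, and for it the calculation has a 14.7 kcal/mol barrier above the complex of the two partners, in free energy (harmonic, 1 atm) at ωB97M-V/def2-TZVP//B3LYP-D3(BJ)/def2-SVP in the gas phase. The blind forecast of 14.0 kcal/mol for the barrier in free energy (harmonic, 1 atm) above the complex of the two partners at ωB97M-V/def2-TZVP//B3LYP-D3(BJ)/def2-SVP in the gas phase proved 0.7 kcal/mol too low, which counts as a hit.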